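`C[C:6]1=[CH:9][CH:10]=[CH:4][CH2:1][S:5](=O)(=O)[CH2:3]1`

Reacting atoms, straight off the drawing: S5 carries two oxo oxygens and sits in a seven-membered ring between two methylene carbons, C1 and C3. The step as drawn is `C[C:6]1=[CH:9][CH:10]=[CH:4][CH2:1][S:5](=O)(=O)[CH2:3]1>>C[C:6](/[CH:9]=[CH:10]\[CH:4]=[CH2:1])=[CH2:3].O=[S:5]=O`. As drawn, from left to right, this step is a cheletropic loss of sulfur dioxide from a 2,7-dihydrothiepine 1,1-dioxide to a hexa-1,3,5-triene whose middle double bond is cis along the chain. C1 bears two hydrogens and is joined to C4, one end of the double bond between C4 and C10. C3 also bears two hydrogens and is joined to C6, one end of the double bond between C6 and C9. C6 carries the methyl group, next to C3, whereas C4, next to C1, carries a hydrogen. The carbon-sulfur bonds C1-S5 and C3-S5 break in the same step, and S5 leaves with both oxygens as sulfur dioxide, `O=S=O`. C1-C4, C10-C9 and C6-C3 each rise to a double bond, while C4-C10 and C9-C6 each drop to a single bond. The new open chain, `[CH2:1]=[CH:4]/[CH:10]=[CH:9]\[C:6](=[CH2:3])C`, ends in methylene groups at C1 and C3, and both carbons are free of sulfur. On geometries from B3LYP-D3(BJ)/def2-SVP throughout: electronic energies in the gas phase, with barriers from the reactant at its lowest located minimum. This step's barrier is 19.0 kcal/mol at B3LYP/def2-SVP and 20.0 kcal/mol at B3LYP-D3(BJ)/def2-SVP: it moves by +1.0 kcal/mol. Over 109 steps of the class, computed alike, that change has a median of +1.6 kcal/mol; its middle eight tenths run from +0.8 kcal/mol to +1.8 kcal/mol: this step lies inside that span. The barrier at B3LYP-D3(BJ)/def2-SVP of a next step computed alike is estimated by its barrier at B3LYP/def2-SVP with the class's median added, give or take 0.8 kcal/mol: in the class itself that held for eight of ten or more of the steps. Left as it stands, this step's 19.0 kcal/mol at B3LYP/def2-SVP lies 1.0 kcal/mol from its barrier at B3LYP-D3(BJ)/def2-SVP; once the median is added the distance is 0.6 kcal/mol (the sum: 20.6 kcal/mol): within the allowance. This step belongs to the 109 steps counted. On the same geometries the more reliable ωB97M-V/def2-TZVP gives this step a barrier of 37.4 kcal/mol.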